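The ring of atoms in which the bonds change is assembled from the two molecules of this step: `CC(=O)/[CH:9]=[N+:7](/C)[O-:4].COC(OC)[C:2]#[CH:8]>>COC(OC)[C:2]1=[CH:8][C@@H:9](C(C)=O)[N:7](C)[O:4]1`. As drawn, from left to right, this step is a 1,3-dipolar cycloaddition of a nitrone to an alkyne.

What can be read from the drawing alone? It demands two new bonds, C9-C8 and O4-C2. C9-N7, drawn double on the left, drops to a single bond. C8-C2 is drawn triple on the left and double on the right. At the saddle point the reacting atoms form a ring of five atoms. The shape there is s-trans: the oxygen of the non-reacting carbonyl group on C9 stands on the side of its bond to C9 away from the double bond C9-N7.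

A careful reader asks next where that saddle point was found. It and the minima on both sides were optimised at B3LYP-D3(BJ)/def2-SVP in the gas phase, and every other level named here is a single point on those geometries. How high is the barrier, then, and what becomes of that figure from one level to another? Any energy needs its terms fixed beforehand: the level is B3LYP-D3(BJ)/def2-SVP in the gas phase, the energies are given in electronic energy and a barrier is counted from the separated molecules, unless something else is named. On that footing the calculation arrives at a barrier of 6.0 kcal/mol at B3LYP-D3(BJ)/def2-SVP in the gas phase, in electronic energy, above the separated molecules.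

Is that figure tied to its basis set? A single point with a second basis set yields a barrier of 10.8 kcal/mol at B3LYP-D3(BJ)/def2-TZVP//B3LYP-D3(BJ)/def2-SVP in the gas phase, in electronic energy, above the separated molecules. The next single point to consult brings a barrier of 13.7 kcal/mol at B3LYP/6-31G(d)//B3LYP-D3(BJ)/def2-SVP in the gas phase, in electronic energy, above the separated molecules. What does a different functional say? The answer here is a barrier of 4.4 kcal/mol at PBE0-D3(BJ)/def2-SVP//B3LYP-D3(BJ)/def2-SVP in the gas phase, in electronic energy, above the separated molecules. A third functional remains to be heard, with two basis sets. One of them brings a barrier of 7.1 kcal/mol at M06-2X/6-31G(d)//B3LYP-D3(BJ)/def2-SVP in the gas phase, in electronic energy, above the separated molecules. The other yields a barrier of 9.2 kcal/mol at M06-2X/6-311+G(d,p)//B3LYP-D3(BJ)/def2-SVP in the gas phase, in electronic energy, above the separated molecules.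

And what separates the two ends of the step? The geometry's own level puts there a -49.0 kcal/mol reaction energy at B3LYP-D3(BJ)/def2-SVP in the gas phase, in electronic energy, between the separate, relaxed molecules of the two sides. The single points in the same order start with a -41.6 kcal/mol reaction energy at B3LYP-D3(BJ)/def2-TZVP//B3LYP-D3(BJ)/def2-SVP in the gas phase, in electronic energy, between the separate, relaxed molecules of the two sides and a -42.6 kcal/mol reaction energy at B3LYP/6-31G(d)//B3LYP-D3(BJ)/def2-SVP in the gas phase, in electronic energy, between the separate, relaxed molecules of the two sides. They continue with a -56.5 kcal/mol reaction energy at PBE0-D3(BJ)/def2-SVP//B3LYP-D3(BJ)/def2-SVP in the gas phase, in electronic energy, between the separate, relaxed molecules of the two sides. They close with a -54.9 kcal/mol reaction energy at M06-2X/6-31G(d)//B3LYP-D3(BJ)/def2-SVP in the gas phase, in electronic energy, between the separate, relaxed molecules of the two sides and a -49.9 kcal/mol reaction energy at M06-2X/6-311+G(d,p)//B3LYP-D3(BJ)/def2-SVP in the gas phase, in electronic energy, between the separate, relaxed molecules of the two sides.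

One thing is still to be asked of the barrier: what stands between each single point and the geometry's own level? Taking the levels in the same order, going from B3LYP-D3(BJ)/def2-SVP to B3LYP-D3(BJ)/def2-TZVP//B3LYP-D3(BJ)/def2-SVP, in electronic energy in the gas phase, raises the barrier, counted from the separated molecules, by 4.8 kcal/mol. Next, going from B3LYP-D3(BJ)/def2-SVP to B3LYP/6-31G(d)//B3LYP-D3(BJ)/def2-SVP, in electronic energy in the gas phase, raises the barrier, counted from the separated molecules, by 7.7 kcal/mol. For the second functional, going from B3LYP-D3(BJ)/def2-SVP to PBE0-D3(BJ)/def2-SVP//B3LYP-D3(BJ)/def2-SVP, in electronic energy in the gas phase, lowers the barrier, counted from the separated molecules, by 1.6 kcal/mol. Turning to the third, going from B3LYP-D3(BJ)/def2-SVP to M06-2X/6-31G(d)//B3LYP-D3(BJ)/def2-SVP, in electronic energy in the gas phase, raises the barrier, counted from the separated molecules, by 1.1 kcal/mol. Finally, going from B3LYP-D3(BJ)/def2-SVP to M06-2X/6-311+G(d,p)//B3LYP-D3(BJ)/def2-SVP, in electronic energy in the gas phase, raises the barrier, counted from the separated molecules, by 3.2 kcal/mol.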